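`[H]/N=[C:2](\[C:3](N)=O)[CH2:7][C:8](C)=O`

C2 carries a doubly bonded nitrogen that bears a hydrogen, and it has two carbon neighbours. One neighbour is C3, the carbon of a primary amide group. The other is C7, a methylene, and C7 is bonded in turn to C8, the carbonyl carbon of an acetyl group. C3 and C8 start out unbonded, with C2 and C7 between them in a chain of four carbons.

The step as drawn is `[H]/N=[C:2](\[C:3](N)=O)[CH2:7][C:8](C)=O>>N=[C:2]=[CH2:7].C[C:8](=O)[C:3](N)=O`. Read from the two sides of the arrow, C3-C8 forms, while C7-C8 and C3-C2 break, and C7-C2 rises to a double bond. So the acetyl group ends up on C3, and the nitrogen leaves with C2 and C7 as a separate molecule of three heavy atoms.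

What shape do these atoms take on the way across? At the transition state, C2, C3, C7 and C8 form a ring of four atoms. The saddle point and the minima on both sides were optimised at B3LYP-D3(BJ)/def2-SVP in the gas phase. Every other level here is a single point on those geometries: B3LYP/def2-SVP and ωB97M-V/def2-TZVP. How high is the barrier at each of these levels, and how far does the number differ from one level to the next?

The differences come first. Barriers are counted from the minimum at the reactant end of the path; unless something else is named they are given in electronic energy, in the gas phase, at B3LYP-D3(BJ)/def2-SVP. What does the dispersion term do to the climb to this saddle point? At B3LYP-D3(BJ)/def2-SVP, in electronic energy, the D3(BJ) dispersion term lowers the barrier, counted from the minimum at the reactant end of the path, by 1.4 kcal/mol.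

The name of the remaining level differs in functional and in basis set. What does the change to it do? In electronic energy in the gas phase, the change from B3LYP-D3(BJ)/def2-SVP to ωB97M-V/def2-TZVP//B3LYP-D3(BJ)/def2-SVP raises the barrier, counted from the minimum at the reactant end of the path, by 2.4 kcal/mol.

With the shifts settled, what are the barriers themselves? On the geometries optimised at B3LYP-D3(BJ)/def2-SVP, the saddle point's and those of the minima on both sides, the barrier in electronic energy above the minimum at the reactant end of the path in the gas phase comes to 79.1 kcal/mol at B3LYP-D3(BJ)/def2-SVP, 80.6 kcal/mol at B3LYP/def2-SVP and 81.5 kcal/mol at ωB97M-V/def2-TZVP.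

One question stays open: how do the two ends of the path stand to each other? The step carries a reaction energy in electronic energy between the minima at the two ends of the path at B3LYP-D3(BJ)/def2-SVP in the gas phase that comes to 25.7 kcal/mol. Beside it stands a reaction energy in electronic energy between the minima at the two ends of the path at B3LYP/def2-SVP//B3LYP-D3(BJ)/def2-SVP in the gas phase that comes to 25.0 kcal/mol. Then comes a reaction energy in electronic energy between the minima at the two ends of the path at ωB97M-V/def2-TZVP//B3LYP-D3(BJ)/def2-SVP in the gas phase that comes to 27.6 kcal/mol.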